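Begin with the drawn structures: `CCc1cn([C@H]2C[C@H](O)[C@](CO)([C:1]#[CH:3])O2)c(=O)[nH]c1=O.COc1ccc([N:7]=[N+:8]=[N-:4])cc1>>CCc1cn([C@H]2C[C@H](O)[C@](CO)([c:1]3[cH:3][n:4][n:8][n:7]3-c3ccc(OC)cc3)O2)c(=O)[nH]c1=O`. What do you see on the left? The substrate carries a triple bond between C1 and C3. C3 is the terminal carbon and bears the hydrogen, while C1 is bonded to a quaternary ring carbon that also carries a hydroxymethyl group. The anisyl azide has the nitrogen chain N7, N8, N4. N7 is bonded to the anisyl ring, N8 is the central nitrogen and N4 is the terminal one. Now look at the right. C3-N4 forms, C1-N7 forms, and a triazole ring closes with the anisyl ring on N7.

The reaction is a cycloaddition of an azide to a terminal alkyne that gives the 1,5-triazole.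

What would somebody reason who has only these drawings? The forecaster was given the structures, the changing bonds, the method and the questions, and no number. The forecaster judged that the ring carbon on the alkyne would give a mild pull and no conjugation. The forecaster thought that the methoxy group on the azide would help little. The forecaster assumed that bending azide and alkyne out of linearity would be the main cost. Two more effects were thought to add to that cost. The forecaster reasoned that the aryl group on N7 must approach the quaternary centre at C1. It reasoned that contacts of the hydroxyl groups with the azide would be partly lost at the transition state.

And the two new bonds? The forecaster expected both to be long at the transition state. The forecaster reasoned that repulsion between the aryl-bearing N7 and the substituent on C1 would keep C1-N7 back. It reasoned that the terminal pair could advance further, so C3-N4 should be the shorter of the two.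

Now to the calculation. The origin of the geometries and energies is the neural network potential OrbMol v2. The potential imitates ωB97M-V with def2-TZVPD. Geometries and energies both carry a correction from a small network trained on like steps at the potential's target DFT level. Barriers are counted from the two partners' complex, in gas-phase electronic energy.

How high does the barrier lie, then? The computation gives a barrier that comes to 24.8 kcal/mol. The blind forecast of 23.0 kcal/mol for the barrier proved 1.8 kcal/mol too low. Just one starting conformer and arrangement of the partners was followed.

And the energy of the whole step? Here you get a reaction energy that comes to -66.2 kcal/mol from start to end of the path.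

Look at the product next: the two new bonds show a C3-N4 distance of 1.36 Å at the path's end and a C1-N7 distance of 1.36 Å at the path's product end.

Now the saddle point itself. How far have the bonds changed there? GFN2-xTB yielded the Wiberg bond orders and the charges. For the new bonds you find a C3-N4 bond order of 0.31 at the transition state and a C1-N7 bond order of 0.20. What about the bonds of the reactants? The alkyne shows a C3-C1 bond order of 2.57 at the saddle point, and the azide chain has an N7-N8 bond order of 1.44 and an N8-N4 bond order of 2.06.

That leaves the distances. Take the new bond at C3: the computed structure shows C3-N4 at 2.05 Å at the saddle. The forecast of 2.06 Å for C3-N4 was 0.01 Å too long. Turn to the new bond at C1: the saddle point shows C1-N7 of length 2.26 Å at the saddle. The guess of 2.28 Å for C1-N7 came out 0.02 Å too long. A hydrogen bond that is not drawn joins a hydroxyl hydrogen of the substrate to N7 in the transition state.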